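Let us start with what hangs on the chain. Here is the step as drawn: `CC[C:8](/[CH:4]=[N:1]/c1cc(F)cc(F)c1)=[N+:9]=[N-:6]>>CC[c:8]1[cH:4][n:1](-c2cc(F)cc(F)c2)[n:6][n:9]1`. Reading along the left side, five atoms run in a row: N6, N9, C8, C4, N1. N6 and N9 are the diazo unit, which sits on C8, and C8 also carries an ethyl group. C4 bears one hydrogen and is double-bonded to N1, and N1 carries a phenyl ring with two fluorine atoms on it. As drawn, from left to right, this step is a ring closure of an alpha-diazoimine to a 1,2,3-triazole. On the right we see a five-membered ring with three nitrogens in a row. The one new bond we draw is N1-N6, and we draw no bond as breaking.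

What does a forecaster make of this, seeing only the structures? The forecaster pictured a ring closure that needs the diazo group to bend and needs some rotation about C4-C8. The forecaster reasoned that the aryl ring should make N1 a poorer nucleophile toward N6 and should raise the barrier somewhat. The forecaster reasoned that turning the diazo group into ring nitrogens should release a great deal of energy. It expected the gain of aromatic stabilisation to make the step strongly downhill.

Now we fix the convention: unless the sentence names something else, read every energy as electronic energy at ωB97M-V/def2-TZVP on geometries from B3LYP-D3(BJ)/def2-SVP in the gas phase and every barrier as measured from the minimum at the reactant end of the path. The climb to the saddle point comes out as a barrier of 9.3 kcal/mol in electronic energy above the minimum at the reactant end of the path at ωB97M-V/def2-TZVP//B3LYP-D3(BJ)/def2-SVP in the gas phase. The blind forecast of 12.0 kcal/mol for the barrier in electronic energy above the minimum at the reactant end of the path at ωB97M-V/def2-TZVP//B3LYP-D3(BJ)/def2-SVP in the gas phase lies 2.7 kcal/mol over the calculated value.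

That is one way to quote this saddle point. Now we hold the geometries still and swap the level. The barrier in electronic energy above the minimum at the reactant end of the path in the gas phase, always with the saddle point and the minima on both sides as optimised at B3LYP-D3(BJ)/def2-SVP, comes to 7.2 kcal/mol at B3LYP-D3(BJ)/def2-SVP, 11.6 kcal/mol at M06-2X/def2-TZVP, 9.9 kcal/mol at ωB97X-D/def2-TZVP and 9.3 kcal/mol at ωB97M-V/def2-TZVP. Let us take the level that supplied the geometries as our reference and look at two of the others in turn. Going from B3LYP-D3(BJ)/def2-SVP to M06-2X/def2-TZVP//B3LYP-D3(BJ)/def2-SVP, in electronic energy in the gas phase, raises the barrier, counted from the minimum at the reactant end of the path, by 4.4 kcal/mol. Next, going from B3LYP-D3(BJ)/def2-SVP to ωB97X-D/def2-TZVP//B3LYP-D3(BJ)/def2-SVP, in electronic energy in the gas phase, raises the barrier, counted from the minimum at the reactant end of the path, by 2.7 kcal/mol.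

Where does the step lead? The ring closure has a reaction energy that comes to -24.0 kcal/mol in electronic energy between the minima at the two ends of the path at ωB97M-V/def2-TZVP//B3LYP-D3(BJ)/def2-SVP in the gas phase. The blind forecast of -32.0 kcal/mol for the reaction energy in electronic energy between the minima at the two ends of the path at ωB97M-V/def2-TZVP//B3LYP-D3(BJ)/def2-SVP in the gas phase lies 8.0 kcal/mol under the calculated value. The same ring closure shows a reaction energy that comes to -19.2 kcal/mol in electronic energy between the minima at the two ends of the path at B3LYP-D3(BJ)/def2-SVP in the gas phase.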